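How high is the barrier for this molecule? Let us begin with the drawing. `c1c2ccccc2nc(NC(=O)c2[c:3]([CH3:4])[n:2](-[c:1]3[n:7]ccc[c:6]3[CH3:8])[n:5]c2)c1` A pyrazole ring is joined through N2 to a pyridine ring at C1, and the carbon next to C3 in the pyrazole carries an amide whose nitrogen bears a quinoline. The step is the passage of two linked aromatic rings through one plane. Take the pyrazole as fixed and let the pyridine ring swing about N2-C1, with the amide and its quinoline staying put on the far side of the pyrazole. OrbMol v2 (a neural network potential) supplied the structures and energies. Now read the atoms around that bond in the drawing. Of the four atoms beside the axis, C3 bears a methyl group, N5 is bare, C6 bears a methyl group and N7 is bare. H4 belongs to the methyl group on C3, and H8 belongs to the methyl group on C6.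

The drawing leaves some questions open. Which atoms meet as the rings pass each other? How far from the plane do the rings stand at each stage? How much energy does the passage take? The starting form and the final form are drawn alike, but do they sit level?

Take the atoms first. At the top of the barrier C3 faces N7 and N5 faces C6. The passage with C3 facing C6 was not computed. Now follow the shape through the three points. At the top of the barrier the twist of one ring against the other comes to 1°; it is about 50° in the starting form and about 50° in the final form. At the top of the barrier the torsion C3-N2-C1-C6 comes to -179°. Where C3 passes N7, H4···N7 closes to 2.56 Å at the top of the barrier. Where N5 passes C6, N5···H8 closes to 2.53 Å at the top of the barrier. N2-C1 stays at 1.43 Å throughout. The angle N2-C1-N7 is 115° in the starting form, 114° at the top of the barrier and 115° in the final form.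

The potential was built to copy ωB97M-V in def2-TZVPD. Now for the energies, the part you asked about. The zero is the starting minimum, in gas-phase electronic energy. The turn takes a climb of 3.8 kcal/mol to the saddle point. The barrier belongs to one starting conformer. End minus start comes to 0.0 kcal/mol, and the two count as level.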